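Notes to self, reading the drawing: `CC[S@@:3](=O)[O:4][CH2:8][C:6]#[C:7]C1CCCC1>>CC[S:3](=O)(=[O:4])[C:7](C1CCCC1)=[C:6]=[CH2:8]`. S3 carries an ethyl group and a doubly bonded oxygen, and it is joined to O4. O4 sits on the methylene carbon C8, C8 is attached to the alkyne carbon C6, and the other alkyne carbon, C7, bears the cyclopentyl ring.

As drawn, from left to right, this step is a [2,3] rearrangement of a propargyl sulfinate to an allenyl sulfone.

Reading both sides, C7-S3 forms and C8-O4 breaks. O4-S3 rises to a double bond, C6-C8 rises to a double bond, and the triple bond C7-C6 ends as a double bond of the allene. Open questions: does all of this happen in a single passage, or does something sit in between? How stretched are the two key bonds at the saddle point, and which has come further?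

Along the path the bonds change in one stage. At the transition state, S3, O4, C8, C6 and C7 form a ring of five atoms. The optimised saddle structure has lengths of 2.37 Å for C7-S3 and 1.98 Å for C8-O4 at the transition state. For scale, the breaking bond starts from a C8-O4 distance of 1.43 Å at the reactant end of the path, and the new bond ends at a C7-S3 distance of 1.83 Å at the product end of the path.

Now for progress. By bond order is meant the Wiberg bond order in the IAO basis, by charge the IAO charge, at B3LYP-D3(BJ)/def2-SVP. The saddle point carries a bond order of 0.28 for C7-S3 at the transition state and a bond order of 0.40 for C8-O4. C7-S3 stands at 38% of its change in bond order, and C8-O4 stands at 57% of its change in bond order. Along the path C7-S3 lags behind C8-O4. The two forming and breaking bonds have made 48% of their change in bond order on average at the transition state, and the saddle point is central.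

What is the carbon chain doing by then? Here the calculation has a bond order of 1.45 for C6-C8 at the transition state and a bond order of 2.29 for C7-C6.

Where does charge go as C8-O4 stretches? The computed values are a charge of -0.57 e on O4 at the reactant end of the path and a charge of -0.74 e on O4 at the transition state. Sulfur, for comparison, carries a charge of 1.22 e on S3 at the reactant end of the path and a charge of 1.45 e on S3 at the transition state.

How high is the climb, and where does the step end? Unless something else is named, an energy here is an electronic energy at PBE0-D3(BJ)/def2-TZVP on geometries from B3LYP-D3(BJ)/def2-SVP in the gas phase and a barrier is counted from the minimum at the reactant end of the path. The climb comes out as a 27.4 kcal/mol barrier at PBE0-D3(BJ)/def2-TZVP//B3LYP-D3(BJ)/def2-SVP in the gas phase, in electronic energy, above the minimum at the reactant end of the path. The step closes with a -15.4 kcal/mol reaction energy at PBE0-D3(BJ)/def2-TZVP//B3LYP-D3(BJ)/def2-SVP in the gas phase, in electronic energy, between the minima at the two ends of the path.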